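The bonds to be made and broken are read off the labels of `COc1ccc([C:7]2([N+:3](=[O:4])[O-:2])CC[CH2:9]2)cc1>>COc1ccc([C:7]2=[CH:9]CC2)cc1.[N:3](=[O:4])[OH:2]`: H9-O2 forms, while H9-C9 and C7-N3 break. The step drawn here, read from left to right, is a five-centre loss of nitrous acid from a nitroalkane. The reactant `COc1ccc([C:7]2([N+:3](=[O:4])[O-:2])CC[CH2:9]2)cc1` is a neutral cyclobutane, built on a four-membered ring of carbon atoms. C7 is the ring carbon that bears no hydrogen: its four neighbours are N3 of the nitro group, the ipso carbon of a para-methoxyphenyl ring, C9 and an unlabelled ring methylene carbon. N3 carries a formal positive charge and holds two oxygen atoms, O4 by a double bond and O2 by a single bond, and O2 carries the formal negative charge. C9 is a ring methylene carbon bonded directly to C7, and H9 is one of its two hydrogens. The hydrogen that moves therefore starts on the carbon next to the one bearing nitrogen, and the atom that receives it is an oxygen of the nitro group. The ring product is `COc1ccc([C:7]2=[CH:9]CC2)cc1`, a cyclobutene. In it C9-C7 rises to a double bond, C7 bears the para-methoxyphenyl ring as its one substituent, and C9 bears one hydrogen. The second product is `[O:4]=[N:3][OH:2]`, whose new bond is H9-O2. O2 now bears the former H9, and N3 has O2 and O4 as its two neighbours, with both N3 and O2 formally uncharged. Geometries from B3LYP-D3(BJ)/def2-SVP; on them electronic energies in the gas phase, barriers from the reactant at its lowest located minimum. -1.2 kcal/mol: by so much this step's barrier moves from M06-2X/def2-TZVP, 46.8 kcal/mol, to ωB97M-V/def2-TZVP, 45.6 kcal/mol. For that change the class's median is -1.5 kcal/mol over 94 steps computed alike; eight of ten lie between -1.8 kcal/mol and -1.0 kcal/mol; this step lies inside that span. For a next step computed alike, put the ωB97M-V/def2-TZVP barrier at the M06-2X/def2-TZVP barrier plus the class's median, allowance 0.5 kcal/mol: in eight of ten cases or more a counted step stayed within the allowance. With nothing added this step's barriers at M06-2X/def2-TZVP and at ωB97M-V/def2-TZVP lie 1.2 kcal/mol apart; the class's median added gives a sum of 45.3 kcal/mol, 0.3 kcal/mol away: within the allowance. This step belongs to the 94 steps counted.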